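`C[C:1]1=[C:7](c2ccc(Cl)cc2)[CH2:3]S[CH2:8]1`

We look at a ring of five atoms, one of them sulfur, with a carbon-carbon double bond on the side facing away from that sulfur in the drawing. C1 and C7 are the two ends of that double bond. C1 carries a methyl group and C7 carries a para-chlorophenyl group. Next to C7 stands the methylene carbon C3, next to C1 stands the methylene carbon C8, and the sulfur links C3 to C8. Each methylene carbon holds two hydrogens, and we name one on each after its carbon: H3 on C3 and H8 on C8. Here is the step on the board: `C[C:1]1=[C:7](c2ccc(Cl)cc2)[CH2:3]S[CH2:8]1>>C[c:1]1[c:7](-c2ccc(Cl)cc2)[cH:3]s[cH:8]1.[H][H]`.

The step drawn here, read from left to right, is a loss of dihydrogen from a five-membered ring (a 1,4-elimination across the ring).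

Two bonds break, H3-C3 and C8-H8, and one forms, H3-H8. Around the ring, C3-C7 and C1-C8 gain double-bond character, and C1-C7 drops to a single bond. The saddle point and the minima on both sides were optimised at B3LYP-D3(BJ)/def2-SVP, in the gas phase, and every other level we discuss today is a single point on those same structures. So we have two open questions. How high is this saddle point, and how far does its height differ from level to level?

For the energies we keep to one convention: unless something else is named, barriers are counted from the reactant at its lowest located minimum and given in electronic energy, in the gas phase, at B3LYP-D3(BJ)/def2-SVP. We take the shifts before any barrier, and the dispersion term comes up for its own look at the start. At B3LYP-D3(BJ)/def2-SVP, in electronic energy, the D3(BJ) dispersion term lowers the barrier, counted from the reactant at its lowest located minimum, by 2.4 kcal/mol.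

Now we change the basis set, one after another. Set against B3LYP-D3(BJ)/def2-SVP, B3LYP-D3(BJ)/6-31G(d)//B3LYP-D3(BJ)/def2-SVP raises the barrier, counted from the reactant at its lowest located minimum, by 4.1 kcal/mol; both barriers are in electronic energy in the gas phase. We write the next basis set beside it. Set against B3LYP-D3(BJ)/def2-SVP, B3LYP-D3(BJ)/def2-TZVP//B3LYP-D3(BJ)/def2-SVP moves the barrier, counted from the reactant at its lowest located minimum, by 0.2 kcal/mol: the two values count as about the same; both barriers are in electronic energy in the gas phase.

Then we turn to the two levels that carry another functional's name. Set against B3LYP-D3(BJ)/def2-SVP, M06-2X/def2-TZVP//B3LYP-D3(BJ)/def2-SVP raises the barrier, counted from the reactant at its lowest located minimum, by 4.4 kcal/mol; both barriers are in electronic energy in the gas phase. The remaining one goes underneath. Set against B3LYP-D3(BJ)/def2-SVP, PBE0-D3(BJ)/def2-TZVP//B3LYP-D3(BJ)/def2-SVP moves the barrier, counted from the reactant at its lowest located minimum, by 0.6 kcal/mol: the two values count as about the same; both barriers are in electronic energy in the gas phase.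

With the shifts on the board, we write the barriers themselves, in the same order of levels, beginning with the level of the geometry. One set of structures, the saddle point and the minima on both sides as optimised at B3LYP-D3(BJ)/def2-SVP, gives a barrier in electronic energy above the reactant at its lowest located minimum in the gas phase of 59.4 kcal/mol at B3LYP-D3(BJ)/def2-SVP, 61.8 kcal/mol at B3LYP/def2-SVP, 63.5 kcal/mol at B3LYP-D3(BJ)/6-31G(d), 59.6 kcal/mol at B3LYP-D3(BJ)/def2-TZVP, 63.8 kcal/mol at M06-2X/def2-TZVP and 58.8 kcal/mol at PBE0-D3(BJ)/def2-TZVP.

Now the two ends of the step. On the right stand two separate molecules, the ring and dihydrogen, and we ask what lies between them and the reactant at each level. We begin where the geometry was found, with a 16.2 kcal/mol reaction energy at B3LYP-D3(BJ)/def2-SVP in the gas phase, in electronic energy, between the separate, relaxed molecules of the two sides. Next on the board goes a 14.6 kcal/mol reaction energy at B3LYP/def2-SVP//B3LYP-D3(BJ)/def2-SVP in the gas phase, in electronic energy, between the separate, relaxed molecules of the two sides. The two basis-set entries read as an 18.5 kcal/mol reaction energy at B3LYP-D3(BJ)/6-31G(d)//B3LYP-D3(BJ)/def2-SVP in the gas phase, in electronic energy, between the separate, relaxed molecules of the two sides and a 13.5 kcal/mol reaction energy at B3LYP-D3(BJ)/def2-TZVP//B3LYP-D3(BJ)/def2-SVP in the gas phase, in electronic energy, between the separate, relaxed molecules of the two sides. We close with a 15.0 kcal/mol reaction energy at M06-2X/def2-TZVP//B3LYP-D3(BJ)/def2-SVP in the gas phase, in electronic energy, between the separate, relaxed molecules of the two sides and a 17.1 kcal/mol reaction energy at PBE0-D3(BJ)/def2-TZVP//B3LYP-D3(BJ)/def2-SVP in the gas phase, in electronic energy, between the separate, relaxed molecules of the two sides.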